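In `CC(=O)[C:9]#[N+:7][N-:8]C` the acetyl group sits on C9, which is triple-bonded to N7, and a methyl group sits on N8. In `CCO[C:6]#[CH:5]` the ethoxy group sits on C6, and C5 carries a hydrogen. The drawn product is `CCO[c:6]1[cH:5][n:8](C)[n:7][c:9]1C(C)=O`, which holds a five-membered ring. Two new bonds appear in it, C9-C6 and N8-C5.

As drawn, from left to right, this step is a 1,3-dipolar cycloaddition of a nitrile imine to an alkyne.

From the structures one would expect the acetyl group to lower the empty orbital of the dipole. The ethoxy group should raise the filled orbital of the alkyne. The forecaster reasoned that these two orbitals are a well-matched pair. It also assumed that both partners distort at low cost. The barrier was therefore expected to lie below that of an unactivated pair. For the overall energy, the forecaster reasoned that two pi systems become two sigma bonds and an aromatic ring. The energy stored in the dipole should make the step strongly exothermic.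

The height of the barrier depends first on the convention behind it. Unless something else is named, an energy here is an electronic energy at ωB97M-V/def2-TZVP on geometries from B3LYP-D3(BJ)/def2-SVP in the gas phase and a barrier is counted from the separated molecules. The step then has a 9.5 kcal/mol barrier at ωB97M-V/def2-TZVP//B3LYP-D3(BJ)/def2-SVP in the gas phase, in electronic energy, above the separated molecules. The blind forecast of 13.0 kcal/mol for the barrier in electronic energy above the separated molecules at ωB97M-V/def2-TZVP//B3LYP-D3(BJ)/def2-SVP in the gas phase lies 3.5 kcal/mol over the calculated value.

The second starting point is the complex that the two molecules form. Counted from there, the step has a 14.0 kcal/mol barrier at ωB97M-V/def2-TZVP//B3LYP-D3(BJ)/def2-SVP in the gas phase, in electronic energy, above the complex of the two partners. Counted from the complex of the two partners the barrier in electronic energy at B3LYP-D3(BJ)/def2-SVP in the gas phase is 6.0 kcal/mol higher than counted from the separated molecules. One caution: in a basis of this size each partner borrows the other's basis functions once the two are close, which lowers the complex and the transition state by a few kcal/mol against the separated molecules (basis-set superposition).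

The geometries can stay fixed while the method changes. With the saddle point and the minima on both sides kept as optimised at B3LYP-D3(BJ)/def2-SVP, the barrier in electronic energy above the separated molecules in the gas phase comes to 5.6 kcal/mol at B3LYP-D3(BJ)/def2-SVP, 9.8 kcal/mol at M06-2X/6-311+G(d,p), 8.2 kcal/mol at PBE0-D3(BJ)/def2-TZVP and 9.5 kcal/mol at ωB97M-V/def2-TZVP. With B3LYP-D3(BJ)/def2-SVP as the reference, M06-2X/6-311+G(d,p)//B3LYP-D3(BJ)/def2-SVP gives a barrier, counted from the separated molecules, that is 4.2 kcal/mol higher, in electronic energy in the gas phase. With B3LYP-D3(BJ)/def2-SVP as the reference, PBE0-D3(BJ)/def2-TZVP//B3LYP-D3(BJ)/def2-SVP gives a barrier, counted from the separated molecules, that is 2.6 kcal/mol higher, in electronic energy in the gas phase.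

The continuum media come next. For acetonitrile, going from the gas phase to a conductor-like polarizable continuum model of acetonitrile at B3LYP-D3(BJ)/def2-SVP, in electronic energy, raises the barrier, counted from the separated molecules, by 2.4 kcal/mol, and going from the gas phase to the SMD (solvation model based on density) continuum model of acetonitrile at B3LYP-D3(BJ)/def2-SVP, in electronic energy, raises the barrier, counted from the separated molecules, by 2.0 kcal/mol. For toluene, going from the gas phase to a conductor-like polarizable continuum model of toluene at B3LYP-D3(BJ)/def2-SVP, in electronic energy, raises the barrier, counted from the separated molecules, by 1.4 kcal/mol, and going from the gas phase to the SMD (solvation model based on density) continuum model of toluene at B3LYP-D3(BJ)/def2-SVP, in electronic energy, raises the barrier, counted from the separated molecules, by 1.1 kcal/mol.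

What remains is where the step leads. The path has a reaction energy of -109.5 kcal/mol at ωB97M-V/def2-TZVP//B3LYP-D3(BJ)/def2-SVP in the gas phase, in electronic energy, between the minima at the two ends of the path. The calculation also gives a reaction energy of -106.5 kcal/mol at B3LYP-D3(BJ)/def2-SVP in the gas phase, in electronic energy, between the minima at the two ends of the path. The step shows a reaction energy of -116.8 kcal/mol at ωB97M-V/def2-TZVP//B3LYP-D3(BJ)/def2-SVP in the gas phase, in electronic energy, between the separate, relaxed molecules of the two sides. The blind forecast of -75.0 kcal/mol for the reaction energy in electronic energy between the separate, relaxed molecules of the two sides at ωB97M-V/def2-TZVP//B3LYP-D3(BJ)/def2-SVP in the gas phase lies 41.8 kcal/mol over the calculated value.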